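Start with the bonds that have to be made and broken, labelled on the reaction as drawn: `C[S@@:3]([CH2:6][C:9](F)=[CH2:5])=[O:4]>>C[S:3][O:4][CH2:5][C:9](F)=[CH2:6]`. C5-O4 forms and C6-S3 breaks. The reactant `[CH2:5]=[C:9](F)[CH2:6][S@:3](C)=[O:4]` is a sulfoxide: S3 carries a methyl group, a double bond to O4 and the methylene carbon C6, and C6 is joined to the alkene carbon C9. The product `[CH2:6]=[C:9](F)[CH2:5][O:4][S:3]C` is a sulfenate ester: the same methyl group on S3, then O4 as the link, then C5 and the alkene. The step drawn here, read from left to right, is a [2,3]-sigmatropic rearrangement of an allylic sulfoxide or selenoxide (the Mislow-Evans type).

Follow the chain out from sulfur. In the reactant the three carbons run C6, C9, C5, with C6 bonded to S3 and C5 the bare alkene end. In the product the same three carbons run C5, C9, C6, with C5 bonded to O4 and C6 the bare alkene end. The allyl unit has in effect been turned end for end on the sulfur-oxygen pair: it lets go of sulfur at one terminus and takes up oxygen at the other. Three changes of bond order go with the new bond and the lost one. C9-C6 rises to a double bond. C5-C9 drops to a single bond. S3-O4 drops to a single bond, and these two atoms stay bonded to each other from start to finish. At the saddle point the reacting atoms form a ring of five atoms: S3, O4, C5, C9 and C6. Reactant and product are both open chains.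

Now for what sits at the reacting atoms. C9, the middle carbon of the chain, carries a fluorine atom, and that is the one substituent on the allyl unit. C5 and C6 each carry two hydrogens and no substituent, so both termini are plain methylene ends. The methyl group stays on S3 through the step, and the fluorine stays on C9. O4 carries no other group. S3 is a stereocentre as drawn in the reactant; the drawn product has no stereocentre. That is the whole substrate: one fluorine, one methyl, one sulfur stereocentre, and an allyl chain with unsubstituted ends.

Energies are electronic, at B3LYP-D3(BJ)/def2-SVP in the gas phase, counted from the minimum at the reactant end of the path; how far a bond has come means the share made of its change in Wiberg bond order between the path's two ends. The barrier comes to 14.4 kcal/mol, the reaction energy to -9.0 kcal/mol. The saddle point in numbers: C5-O4 2.06 Å (bond order 0.38) and C6-S3 2.52 Å (bond order 0.32). There the two forming and breaking bonds have come 49% of their way on the mean; in its class, 96 steps computed alike, the median is 45% and eight of ten lie between 39% and 49%: this step lies at the upper edge of that span, within a point of its end. Cut in two at their median reaction energy, -10.2 kcal/mol, these steps part so: the more downhill half has its saddle points at a median of 43%, the other half at 47%: in this class the bonds have come less far at the saddle points of the more downhill steps; this step is of the less downhill half. Three classes computed alike, in the order of their median reaction energies, each with that median and with the median of how far the bonds have come at its saddle points: 55 steps of the kind a 1,3-dipolar cycloaddition of a nitrile sulfide to a nitrile: -51.7 kcal/mol, 20%; this step's own class, 96 steps: -10.2 kcal/mol, 45%; 76 steps of the kind a 1,3-dipolar cycloaddition of nitrous oxide to an alkene: +0.9 kcal/mol, 42%. In this step's class the bonds have come within 6 points of the class's median in eight of ten or more of the steps: so much to allow for on a next step of the class; less far the more downhill that next step is. The def2-SVP basis is too small for the bonds of oxidised sulfur. On the same geometries the more reliable ωB97M-V/def2-TZVP gives this step a barrier of 28.5 kcal/mol and a reaction energy of +1.5 kcal/mol. At ωB97M-V/def2-TZVP the median reaction energy for this step's class would be about -1 kcal/mol in place of -10.2 kcal/mol. At ωB97M-V/def2-TZVP the median reaction energy for the 1,3-dipolar cycloaddition of nitrous oxide to an alkene would be about -5 kcal/mol in place of +0.9 kcal/mol, so over half of the steps counted for it are downhill, not uphill. In solution an allylic sulfoxide is as a rule more stable than its sulfenate, so that rearrangement usually runs slightly uphill.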